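A: Both sides of the step keep the tertiary amine nitrogen, its stereocentre with the methyl group and the methoxyphenyl ring, and the chain that ends in a methylpiperazine ring. That whole stretch of the molecule simply rides along.

B: Here is the whole step: `[CoH:5]<-1(<-[C-]#[O+])(<-[C-]#[O+])(<-[P:3](C)(C)C)<-[CH:1](CN([C@@H](c2ccc(cc2)OC)C)CCN2CCN(CC2)C)=[CH2:2]1>>[Co:5](<-[C-]#[O+])(<-[P:3](C)(C)C)(<-[C-]#[O+])[CH2:2][CH2:1]CN([C@@H](c1ccc(OC)cc1)C)CCN1CCN(C)CC1`.

A: The step is an insertion of an alkene into a cobalt-hydrogen bond that gives the linear alkyl.

B: What sits on the metal? In the starting complex Co5 holds trimethylphosphine and two carbon monoxide ligands. Co5 also bears H5 and holds the alkene C1-C2 side-on, and C1 carries the methylene group that leads to the amine nitrogen.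

A: The origin of coordinates and energies is OrbMol v2, a neural network potential; OrbMol v2 approximates ωB97M-V/def2-TZVPD, and a small network trained at that level on similar steps corrected energies and geometries alike.

B: Which atoms do the work? Follow C1, C2 and H5, with Co5 as their anchor. C1-H5 forms while Co5-H5 and Co5-C1 turn into an agostic contact. In the end form C2 is bonded to Co5 as a methylene group, and C1 links C2 to the methylene group on the amine.

A: The drawing leaves several things open. How does the alkene lie at the start?

B: The alkene starts lined up with the bond from Co5 to H5.

A: And the phosphorus, where does it stand across the step?

B: At the start P3 stands beside H5 on Co5, and at the end it still stands beside H5.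

A: Is H5 free of the metal at the end?

B: The drawing omits it, but at the end H5 and C1 are still held by Co5, an agostic contact.

A: How many ligand layouts went in?

B: One arrangement of the ligands was computed.

A: And the spin state?

B: The complex was treated as a singlet at all three points.

A: What about the other groups, such as the amines?

B: No other reactive group of the molecule was tried.

A: Take the shape now. What happens to the alkene and the phosphorus?

B: C1-C2 is 1.37 Å before the step, 1.40 Å at the saddle point and 1.49 Å after the step. Before the step Co5-P3 is 2.16 Å, at the transition state 2.19 Å, after the step 2.21 Å.

A: And the hydrogen on its way across?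

B: At the saddle point C1-H5 is 1.61 Å, after the step 1.18 Å. Co5-H5 passes from 1.47 Å through 1.50 Å in the transition state to 1.69 Å. The angle Co5-H5-C1 is 86° at the saddle.

A: What about the carbons on the metal?

B: Co5-C1 stands at 2.12 Å at the transition state, against 2.19 Å before the step and 2.19 Å after the step. At the transition state Co5-C2 is 2.07 Å, after the step 1.96 Å.

A: Now the energies. Gas-phase electronic energy is meant, counted from the starting form.

B: The path crosses a saddle point 1.8 kcal/mol above the start.

A: The path was followed from a single starting conformer.

B: The step ends 4.4 kcal/mol below its start, which leaves a barrier that comes to 6.2 kcal/mol for the way back.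

A: How much weight do these figures carry?

B: In one direction, forward or back, the barrier is near the method's error. Electronic energies hold no zero-point energy, and a hydrogen moves in this step.

A: This is a single step of the cycle, from a complex taken as already formed. Which carbon ends on cobalt was set by the drawing and not found by the calculation.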